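`[H]/N=C(/N)[CH2:3][CH:2](N)[C-:5]=[NH2+:4]`

An amidine group stands next to the methylene carbon C3, an amino group sits on the neighbouring C2, and the nitrogen N4 sits on C5 in the step `[H]/N=C(/N)[CH2:3][CH:2](N)[C-:5]=[NH2+:4]>>[H]/N=C(/N)[CH2:3]/[C:5]([NH2:4])=[CH:2]/N`. The bonds that change in this step: a carbon-carbon bond forms, a carbon-carbon bond breaks, a carbon-carbon single bond becomes a double bond and a carbon-nitrogen double bond becomes a single bond; the members of its class, steps that start from one molecule, drawn from a public data set and recomputed here, share this pattern. Membership goes by the changing bonds and by which of them share an atom, not by what else the molecule bears; the largest member has 10 non-hydrogen atoms.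

What is the reactant? It is one open chain with no ring, and it carries two formal charges: a negative one on C5 and a positive one on N4, the two atoms joined by a double bond. C5 has two neighbours, C2 and N4, and bears no hydrogen. N4 bears two hydrogens. C2 bears one hydrogen, the amino group, C3 and C5. C3 bears two hydrogens and links C2 to the amidine carbon.

Which bonds change? C3-C2 breaks and C3-C5 forms, so the methylene carbon, with the amidine group on it, passes from C2 to its neighbour C5. C5-N4 drops to a single bond and C5-C2 rises to a double bond. At the saddle point C3, C2 and C5 form a ring of three atoms, with N4 outside it.

What is new in the product? It bears no formal charges. C5 now holds C3 and an amino group built on N4, and it is joined to C2 by the new double bond.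

Barriers from the minimum at the reactant end of the path, in electronic energy, in the gas phase, on geometries optimised at B3LYP-D3(BJ)/def2-SVP. 33.8 kcal/mol at M06-2X/def2-TZVP, 35.3 kcal/mol at ωB97M-V/def2-TZVP: this step's barrier moves by +1.5 kcal/mol between the two. The class's own record, 137 steps computed alike: a median move of +2.1 kcal/mol, eight of ten from +1.2 kcal/mol to +2.8 kcal/mol: this step lies inside that span. With the median of the class added, the barrier at M06-2X/def2-TZVP met the one at ωB97M-V/def2-TZVP within 0.9 kcal/mol in eight of ten or more of the counted steps; the same sum and allowance serve for a next step computed alike. This step's own barriers, 33.8 kcal/mol at M06-2X/def2-TZVP and 35.3 kcal/mol at ωB97M-V/def2-TZVP, differ by 1.5 kcal/mol; with the median added the sum reads 35.9 kcal/mol and misses by 0.6 kcal/mol: within the allowance. This step belongs to the 137 steps counted.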